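Exam question: trace the step `C/[N+:8]([CH2-:4])=[CH:3]/[C:9](C)=O.C/[CH:7]=[CH:5]\C(F)(F)F>>C[N:8]1[CH2:4][C@H:7](C)[C@H:5](C(F)(F)F)[C@H:3]1[C:9](C)=O` along its path from the reactant end to the product end, and state where its transition state lies and how high it stands.

Two bonds have to be made, C3-C5 and C4-C7, and none is drawn as breaking. C5-C7 drops to a single bond, and so does C3-N8. One reactant is `[CH2-:4]/[N+:8](C)=[CH:3]\[C:9](C)=O`: C4 is a methylene end with a formal negative charge, bonded to N8, which carries the formal positive charge and a methyl group. N8 is double-bonded to C3, and C3 carries a hydrogen atom and the acetyl group through C9. The other reactant is `C/[CH:7]=[CH:5]\C(F)(F)F`: C5 and C7 are the two ends of its double bond, C5 with the trifluoromethyl group and C7 with a methyl group. Reading the labels, C4 is joined to C7, the carbon with the methyl group, and C3 is joined to C5, the carbon with the trifluoromethyl group. The drawn product has a five-membered ring with one nitrogen atom in it. C3, C5 and C7 are drawn as stereocentres there.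

As drawn, from left to right, this step is a 1,3-dipolar cycloaddition of an azomethine ylide to an alkene.

In the calculation the transition state of this step is endo, with methyl as the reference group on the alkene, and s-cis at the carbonyl group on C3. Unless the sentence names something else, read every energy as electronic energy at B3LYP-D3(BJ)/def2-SVP in the gas phase and every barrier as measured from the complex of the two partners. The bond orders are of Wiberg's kind, in the IAO basis and the charges are IAO charges.

Where on the path does the transition state lie? The transition state lies at 36% of the stretch of the path in which the bonds change. The atoms to watch are C3, C5, C4 and C7: at 36% of the stretch of the path in which the bonds change, the electronic energy at B3LYP-D3(BJ)/def2-SVP in the gas phase is 6.7 kcal/mol above the complex of the two partners, with C3-C5 at 2.54 Å (bond order 0.21), C4-C7 at 2.22 Å (0.36).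

How high is the barrier? Computed, the step has a 6.7 kcal/mol barrier above the complex of the two partners, in electronic energy at B3LYP-D3(BJ)/def2-SVP in the gas phase. Beside it stands a 9.5 kcal/mol barrier above the complex of the two partners, in electronic energy at ωB97M-V/def2-TZVP//B3LYP-D3(BJ)/def2-SVP in the gas phase.

How far have the forming bonds come at the transition state? Early or late is judged here by the bond orders: on average the two forming bonds have come 28% of their way at the transition state (early under 40%, late over 60%), which makes it early; the place on the way, in per cent of the stretch, is a second measure. The path has a single stage.

Then look again at C3-C5 and C4-C7: at 100% of the stretch of the path in which the bonds change, the electronic energy at B3LYP-D3(BJ)/def2-SVP in the gas phase is 29.4 kcal/mol below the complex of the two partners, with C3-C5 at 1.73 Å (bond order 0.85), C4-C7 at 1.57 Å (0.96). At 100% of that stretch the path is not yet at its end: the energy there lies 7.7 kcal/mol above the minimum at the product end of the path. The calculation gives a -37.1 kcal/mol reaction energy between the minima at the two ends of the path, in electronic energy at B3LYP-D3(BJ)/def2-SVP in the gas phase. This step's reaction energy is better taken from ωB97M-V/def2-TZVP, which on the same geometries gives -44.9 kcal/mol.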